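Which bonds have to be made and broken in `C[C:9](C)=[C:6]=O.Cl[C:3]#[CH:4]>>C[C:9]1(C)[C:6](=O)[C:3](Cl)=[CH:4]1`, and what sits on the atoms that carry them?

The step drawn here, read from left to right, is a [2+2] cycloaddition of a ketene with an alkyne to a cyclobutenone.

Two bonds have to be made: C9-C4 and C6-C3. None has to be broken outright. Two existing bonds change instead: C9-C6 drops to a single bond, and C3-C4 drops from a triple bond to a double bond.

Now take the molecules one at a time. In the ketene, `C[C:9](C)=[C:6]=O`, C9 is the end carbon and bears two methyl groups. C6 is the central carbon of the chain, with a double bond to C9 on one side and a double bond to the oxygen on the other, and it bears no other group. In the alkyne, `Cl[C:3]#[CH:4]`, C3 and C4 are the two carbons of the triple bond. C3 bears the chlorine and C4 bears the hydrogen, so each of them has one substituent.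

The new bonds pair these atoms in one particular way: the chlorine-bearing C3 is joined to C6, the carbon that holds the oxygen, and the hydrogen-bearing C4 is joined to C9, the carbon that holds the two methyl groups. What is new in the product, `C[C:9]1(C)[CH:4]=[C:3](Cl)[C:6]1=O`, is a four-membered ring of C9, C6, C3 and C4. In that ring C6 is a ketone carbon, C3 and C4 share the ring's double bond, and C9 bears its two methyl groups between two ring bonds.

The geometries come from B3LYP-D3(BJ)/def2-SVP; the barriers, electronic energies in the gas phase, count from the separated molecules. This step's barrier reads 29.9 kcal/mol at B3LYP/def2-SVP and 24.1 kcal/mol at B3LYP-D3(BJ)/def2-SVP, a move by -5.8 kcal/mol. The 51 steps of its class computed alike show -6.5 kcal/mol in the median for that change, eight of ten between -8.1 kcal/mol and -4.7 kcal/mol: this step lies inside that span. A next step of this class computed alike: its barrier at B3LYP/def2-SVP plus the class's median, give or take 1.8 kcal/mol, is what to expect at B3LYP-D3(BJ)/def2-SVP: it held in eight of ten or more of these steps. This step's own sum, 23.4 kcal/mol, misses its barrier at B3LYP-D3(BJ)/def2-SVP by 0.7 kcal/mol: within the allowance; with nothing added the two barriers lie 5.8 kcal/mol apart; this step is one of the 51 steps counted.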